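`CC(=O)/[CH:4]=[N+:3](/C)[O-:5].FC(F)(F)C(F)(F)[CH:1]=[CH2:6]>>CC(=O)[C@H:4]1[N:3](C)[O:5][CH2:6][C@H:1]1C(F)(F)C(F)(F)F`

`CC(=O)/[CH:4]=[N+:3](/C)[O-:5].N#CC[CH:1]=[CH2:6]>>CC(=O)[C@@H:4]1[N:3](C)[O:5][CH2:6][C@@H:1]1CC#N`

Each of the two reactions drawn here, read from left to right, is a 1,3-dipolar cycloaddition of a nitrone to an alkene.

One swap separates the two drawings: the group on C1 is pentafluoroethyl in the pentafluoroethyl member and cyanomethyl in the cyanomethyl member. Everything else stays put. Both use the same nitrone: C4 carries an acetyl group and one hydrogen and is double-bonded to N3, N3 carries a methyl group and the formal positive charge, and O5 sits on N3 with the formal negative charge. The dipole's three atoms are C4, N3 and O5. Each alkene is terminal: C6 is a methylene end, double-bonded to C1, and C1 has one hydrogen plus the varied group. In the pentafluoroethyl member that group is joined to C1 through a carbon with two fluorines, which carries a trifluoromethyl end. In the cyanomethyl member it is joined through a methylene carbon, which carries the cyano group.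

Same bond work in both reactions: two bonds form, C4-C1 and O5-C6. C4-N3 drops to a single bond, and so does C1-C6. The varied group sits directly on C1, one end of the new C4-C1 bond. Each product is an isoxazolidine, a saturated ring of five atoms running N3, O5, C6, C1, C4, with methyl on N3, acetyl on C4 and the varied group on C1.

No structure is optimised anew for either level: the geometries are those of B3LYP-D3(BJ)/def2-SVP; the kind of energy and the medium stay the same throughout: electronic energy, in the gas phase; the zero of both barriers is the separated molecules; gaps of 1.0 kcal/mol or less are left uncalled.

The pentafluoroethyl member comes to a barrier of 7.9 kcal/mol at B3LYP-D3(BJ)/def2-SVP, the cyanomethyl member to one of 9.6 kcal/mol; the pentafluoroethyl member's is the lower by 1.7 kcal/mol.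

The pentafluoroethyl member's barrier stands at 13.4 kcal/mol and the cyanomethyl member's at 14.3 kcal/mol at ωB97M-V/def2-TZVP; at 0.9 kcal/mol apart the two are too close to call.

The pentafluoroethyl member's barrier moves by +5.5 kcal/mol from B3LYP-D3(BJ)/def2-SVP to ωB97M-V/def2-TZVP, the cyanomethyl member's by +4.7 kcal/mol; taken as the cyanomethyl member's barrier less the pentafluoroethyl member's, the gap is +1.7 kcal/mol at B3LYP-D3(BJ)/def2-SVP and +0.9 kcal/mol at ωB97M-V/def2-TZVP, a move of 0.8 kcal/mol.

Among 153 counted pairs that 197 reactions of the class form, the median size of a barrier's move is 5.3 kcal/mol, that of a gap's move 0.6 kcal/mol; 1.2 kcal/mol or less is the move of eight gaps in ten; 94 of the pairs have a gap that is called at B3LYP-D3(BJ)/def2-SVP: at ωB97M-V/def2-TZVP the order is kept in 70 of these, turned round in none and too close to call in 24; this pair is one of those counted.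

If a further pair of this class is in question, take the gap at B3LYP-D3(BJ)/def2-SVP as the estimate of the gap at ωB97M-V/def2-TZVP, usually to within 1.2 kcal/mol; a single barrier is another matter: its median move, 5.3 kcal/mol, is at least twice the gap's, 0.6 kcal/mol; these numbers are on the change of level alone, not on how true either level is.

Worked on this pair: a move of 0.8 kcal/mol, within the allowance of 1.2 kcal/mol; the pair's order, called at B3LYP-D3(BJ)/def2-SVP, comes too close to call at ωB97M-V/def2-TZVP.

How often such an estimate holds was counted on some computed cases of the class; for further cases it may hold less often.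

The members are compared by their exo transition states, and the endo ones are left out.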